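Which bonds have to be made and broken in `FC(F)(F)[C@H:2]1[CH2:5][C@H:4]2[CH:11]=[CH:3][C@@H:9]1[CH:10]=[CH:1]2>>FC(F)(F)[CH:2]=[CH2:5].[cH:4]1[cH:11][cH:3][cH:9][cH:10][cH:1]1`? As drawn, from left to right, this step is a retro-Diels-Alder loss of an alkene from a bicyclooctadiene to an arene. Start with the reactant and count its ring carbons: you find eight. C4 and C9 are the two bridgeheads, each with one hydrogen, and three two-carbon bridges join them: C5-C2 is saturated, while C11-C3 and C10-C1 are double bonds. What sits on the saturated bridge? C5 is a methylene carbon, and C2 carries one hydrogen and the trifluoromethyl group. Now the bonds. C4-C5 breaks and C9-C2 breaks. Which bonds between previously unbonded atoms do you have to make? None: every pair of atoms bonded on the product side is already bonded in the reactant. What changes there is bond order. C2-C5 rises to a double bond, and that product is an alkene, a propene with the trifluoromethyl group on C2 and a methylene end at C5. And the other product? The carbons C4, C11, C3, C9, C10 and C1 form the ring of benzene, with one hydrogen on each. C11-C3 and C10-C1, double in the reactant, are ring bonds of benzene here, and C4-C11, C4-C1, C3-C9 and C9-C10 gain double-bond character. All energies are electronic energies in the gas phase; by reaction energy is meant the difference between the separate, relaxed molecules of the two sides; one set of geometries, optimised at B3LYP-D3(BJ)/def2-SVP, serves both levels. This step's reaction energy reads -1.7 kcal/mol at B3LYP-D3(BJ)/def2-SVP and 2.1 kcal/mol at ωB97M-V/def2-TZVP: the reaction energy shifts by +3.8 kcal/mol; so the reaction energy changes sign with the level. In this class, with 149 steps counted, the median shift is +3.6 kcal/mol and eight of ten fall between +2.4 kcal/mol and +5.3 kcal/mol; among those counted, this step lies inside that span. With a further step of this class in hand, the reaction energy at ωB97M-V/def2-TZVP is estimated as the one at B3LYP-D3(BJ)/def2-SVP plus 3.6 kcal/mol, usually to within 1.7 kcal/mol, that span's farthest reach from its median; that margin is on the change of level alone. Applied to this step, the rule turns -1.7 kcal/mol into 1.9 kcal/mol (plus 3.6 kcal/mol); the calculation at ωB97M-V/def2-TZVP has 2.1 kcal/mol, 0.2 kcal/mol away, inside the margin.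

How often such an estimate holds was counted on some computed cases of the class; for further cases it may hold less often.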